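`C/[N:6]=[N+:9](\C)[N-:5]c1ccccc1Cl.Br[C:7]#[CH:8]>>C[N:6]1[N:9](C)[N:5](c2ccccc2Cl)[CH:8]=[C:7]1Br`

`C/[N:6]=[N+:9](\C)[N-:5]C(=O)C(F)(F)F.Br[C:7]#[CH:8]>>C[N:6]1[N:9](C)[N:5](C(=O)C(F)(F)F)[CH:8]=[C:7]1Br`

Each of the two reactions drawn here, read from left to right, is a 1,3-dipolar cycloaddition of an azimine to an alkyne.

Both members share the alkyne partner, bromoacetylene, in which C7 carries the bromine, C8 carries the hydrogen, and the two carbons are joined by a triple bond. Both also share the azimine core, a chain of three nitrogens: N6, N9 and N5. N6 carries a methyl group and is double-bonded to N9; N9 carries the second methyl group and the formal positive charge; N5, singly bonded to N9, carries the formal negative charge. The alkyne adds across the two ends of this chain, so two bonds form: N6-C7 and N5-C8. As drawn, no bond breaks. N6-N9 drops to a single bond, and C7-C8 drops to a double bond. The one group that is changed sits directly on N5, an atom that gains a bond in the reaction. In the 2-chlorophenyl member, N5 is bonded to a carbon of a benzene ring, and the chlorine stands on the ring carbon next to that attachment. In the trifluoroacetyl member, N5 is bonded to a carbonyl carbon, which in turn bears a trifluoromethyl group. Each product is a neutral five-membered ring, read N6, N9, N5, C8, C7, with a methyl group on N6 and on N9, the changed group on N5, bromine on C7 and hydrogen on C8.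

Either member's barrier starts from the separated molecules; gaps of 1.0 kcal/mol or less are left uncalled; one set of geometries, from B3LYP-D3(BJ)/def2-SVP, serves both levels; the barriers are given in electronic energy, in the gas phase. The 2-chlorophenyl member comes to a barrier of 19.1 kcal/mol at B3LYP/def2-SVP, the trifluoroacetyl member to one of 14.7 kcal/mol, a gap of 4.4 kcal/mol with the trifluoroacetyl member as the lower. At B3LYP-D3(BJ)/def2-SVP one finds a barrier of 9.1 kcal/mol for the 2-chlorophenyl member and of 5.9 kcal/mol for the trifluoroacetyl member; the gap is 3.2 kcal/mol, and the lower barrier is the trifluoroacetyl member's. From B3LYP/def2-SVP to B3LYP-D3(BJ)/def2-SVP the 2-chlorophenyl member's barrier moves by -10.0 kcal/mol and the trifluoroacetyl member's by -8.8 kcal/mol: the gap (the trifluoroacetyl member's barrier less the 2-chlorophenyl member's) goes from -4.4 kcal/mol to -3.2 kcal/mol and so moves by 1.2 kcal/mol. Over 354 counted pairs, made of 297 reactions of this class, barriers move by 8.6 kcal/mol in the median, gaps by 0.4 kcal/mol, each taken without its sign; in eight of ten pairs the gap moves by 0.8 kcal/mol at most; taken over the 214 pairs whose gap is called at B3LYP/def2-SVP: the same order at B3LYP-D3(BJ)/def2-SVP in 196, the other order in 2, too close to call in 16; this pair is one of those counted. Should a further pair of this class come up, the gap at B3LYP/def2-SVP stands for the gap at B3LYP-D3(BJ)/def2-SVP, give or take 0.8 kcal/mol in eight cases of ten; against a gap's 0.4 kcal/mol, a barrier's own median move is 8.6 kcal/mol: twice as much or more; these numbers leave aside how near either level comes to the truth. Here the gap moves by 1.2 kcal/mol, which is beyond the allowance of 0.8 kcal/mol; and the order stands: the lower barrier is the trifluoroacetyl member's at B3LYP/def2-SVP and at B3LYP-D3(BJ)/def2-SVP.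

How often such an estimate holds was counted on some computed cases of the class; for further cases it may hold less often.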